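Here is today's case on the board: `CC(C)(C)OC[C@@:6]1(F)[N:8]=[N:7]1>>CC(C)(C)OC[C:6]F.[N:8]#[N:7]`. Which bonds have to be made and broken? C6-N8 breaks and C6-N7 breaks, and no new bond appears between atoms that started apart. N8 and N7 stay joined: you see N8-N7 drawn double on the left and triple on the right.

The reactant holds a three-membered ring of one carbon and two nitrogens. Now look at C6. It carries a fluorine and a methylene that leads through an oxygen to a tert-butyl group, and all of that stays on it. What remains of C6 on the right? A carbon with two neighbours, the fluorine and that methylene.

The step drawn here, read from left to right, is a loss of dinitrogen from a diazirine to a carbene.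

You now have the two ends of the path and one saddle point between them. How high is that saddle point? And what do you mean when you say "the barrier"? Several numbers can carry that name, all of them correct. Pin down the terms before you quote one.

The setting, unless another is named: electronic energy, ωB97M-V/def2-TZVP//B3LYP-D3(BJ)/def2-SVP, the gas phase; a barrier is measured from the reactant at its lowest located minimum.

The climb to the saddle point comes out as a 37.3 kcal/mol barrier above the reactant at its lowest located minimum, in electronic energy at ωB97M-V/def2-TZVP//B3LYP-D3(BJ)/def2-SVP in the gas phase.

Now hold the structures still and change the method alone. What becomes of the height? Keeping the structures of the saddle point and of the minima on both sides as B3LYP-D3(BJ)/def2-SVP gave them, the barrier in electronic energy above the reactant at its lowest located minimum in the gas phase is 36.8 kcal/mol at B3LYP-D3(BJ)/def2-SVP, 43.2 kcal/mol at PBE0-D3(BJ)/def2-SVP, 38.7 kcal/mol at PBE0-D3(BJ)/def2-TZVP, 39.8 kcal/mol at ωB97X-D/6-311+G(d,p) and 37.3 kcal/mol at ωB97M-V/def2-TZVP.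

Take each of these in turn against B3LYP-D3(BJ)/def2-SVP, the method that supplied the structures. Where does the first alternative stand? Set against B3LYP-D3(BJ)/def2-SVP, PBE0-D3(BJ)/def2-SVP//B3LYP-D3(BJ)/def2-SVP raises the barrier, counted from the reactant at its lowest located minimum, by 6.4 kcal/mol, both in electronic energy in the gas phase. And the next one along? Set against B3LYP-D3(BJ)/def2-SVP, PBE0-D3(BJ)/def2-TZVP//B3LYP-D3(BJ)/def2-SVP raises the barrier, counted from the reactant at its lowest located minimum, by 1.9 kcal/mol, both in electronic energy in the gas phase. What about the third? Set against B3LYP-D3(BJ)/def2-SVP, ωB97X-D/6-311+G(d,p)//B3LYP-D3(BJ)/def2-SVP raises the barrier, counted from the reactant at its lowest located minimum, by 3.0 kcal/mol, both in electronic energy in the gas phase.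

One question remains for you: where does the step lead, once the carbon fragment and dinitrogen stand apart on the right?

The path closes with a reaction energy of 11.7 kcal/mol between the minima at the two ends of the path, in electronic energy at B3LYP-D3(BJ)/def2-SVP in the gas phase.

The calculation ends on a reaction energy of 6.0 kcal/mol between the minima at the two ends of the path, in electronic energy at ωB97M-V/def2-TZVP//B3LYP-D3(BJ)/def2-SVP in the gas phase.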